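`Cl[C:8]#[N+:3][O-:4].C1COC([C:5]#[N:1])O1`

Five atoms make the ring I have to watch: C8, N3 and O4 on one partner, C5 and N1 on the other, in `Cl[C:8]#[N+:3][O-:4].C1COC([C:5]#[N:1])O1>>Cl[c:8]1[n:3][o:4][c:5](C2OCCO2)[n:1]1`.

The step drawn here, read from left to right, is a 1,3-dipolar cycloaddition of a nitrile oxide to a cyano group.

I read the partners. C8 carries the chlorine and is triple-bonded to N3, and N3 carries O4 with its negative charge. C5 is triple-bonded to N1 and carries a ring with two oxygens. Two bonds form: C8-N1 and O4-C5. Both ends of each partner are used, so a new ring closes.

There is one saddle point here, and it has several numbers. How high is the barrier? Where does it stand once I leave bare electronic energy? Where does it stand on the same geometries at other levels? And what does a continuum do to it?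

I fix my convention now: energies are given in electronic energy at ωB97M-V/def2-TZVP//B3LYP-D3(BJ)/def2-SVP in the gas phase and a barrier is counted from the separated molecules, unless something else is named. On that footing the calculation has a barrier of 9.4 kcal/mol at ωB97M-V/def2-TZVP//B3LYP-D3(BJ)/def2-SVP in the gas phase, in electronic energy, above the separated molecules.

Now the vibrations come in. Zero-point energy is the vibrational energy that a molecule keeps even at absolute zero. With it included, I write down a barrier of 10.2 kcal/mol at ωB97M-V/def2-TZVP//B3LYP-D3(BJ)/def2-SVP in the gas phase, in electronic energy with zero-point energy, above the separated molecules.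

Enthalpy comes next, and I note a barrier of 9.4 kcal/mol at ωB97M-V/def2-TZVP//B3LYP-D3(BJ)/def2-SVP in the gas phase, in enthalpy, above the separated molecules.

Then free energy. Here I have a barrier of 22.5 kcal/mol at ωB97M-V/def2-TZVP//B3LYP-D3(BJ)/def2-SVP in the gas phase, in free energy (harmonic, 1 atm), above the separated molecules.

I change the treatment of the low modes and reach a barrier of 22.4 kcal/mol at ωB97M-V/def2-TZVP//B3LYP-D3(BJ)/def2-SVP in the gas phase, in free energy (low modes after Grimme, 1 atm), above the separated molecules.

Next I move the standard state, harmonic modes again, and reach a barrier of 20.6 kcal/mol at ωB97M-V/def2-TZVP//B3LYP-D3(BJ)/def2-SVP in the gas phase, in free energy (harmonic, 1 M), above the separated molecules.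

The last combination keeps that standard state and brings back the other low-mode treatment, for a barrier of 20.5 kcal/mol at ωB97M-V/def2-TZVP//B3LYP-D3(BJ)/def2-SVP in the gas phase, in free energy (low modes after Grimme, 1 M), above the separated molecules.

That finishes the kinds of energy. Now I hold the geometries still and change the level.

Keeping the structures of the saddle point and of the minima on both sides as B3LYP-D3(BJ)/def2-SVP gave them, the barrier in electronic energy above the separated molecules in the gas phase is 6.3 kcal/mol at B3LYP-D3(BJ)/def2-SVP, 12.9 kcal/mol at M06-2X/def2-TZVP, 6.6 kcal/mol at PBE0-D3(BJ)/def2-SVP, 12.4 kcal/mol at ωB97X-D/def2-TZVP and 9.4 kcal/mol at ωB97M-V/def2-TZVP.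

I take two shifts one at a time. Set against B3LYP-D3(BJ)/def2-SVP, PBE0-D3(BJ)/def2-SVP//B3LYP-D3(BJ)/def2-SVP moves the barrier, counted from the separated molecules, by 0.3 kcal/mol: the two values count as about the same; both barriers are in electronic energy in the gas phase. Set against B3LYP-D3(BJ)/def2-SVP, M06-2X/def2-TZVP//B3LYP-D3(BJ)/def2-SVP raises the barrier, counted from the separated molecules, by 6.6 kcal/mol; both barriers are in electronic energy in the gas phase.

The medium remains, and I go through two continuum settings. For the first, the barrier, counted from the separated molecules, rises by 1.6 kcal/mol on the way from the gas phase into the SMD (solvation model based on density) continuum model of toluene, at B3LYP-D3(BJ)/def2-SVP, in electronic energy. For the second, the barrier, counted from the separated molecules, rises by 3.0 kcal/mol on the way from the gas phase into the SMD (solvation model based on density) continuum model of acetonitrile, at B3LYP-D3(BJ)/def2-SVP, in electronic energy.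

Past the saddle point, the ring closes to `Cl[c:8]1[n:3][o:4][c:5](C2OCCO2)[n:1]1`, with the chlorine still on C8 and the ring with two oxygens still on C5. How far down does the step lead?

The path shows a -59.3 kcal/mol reaction energy at B3LYP-D3(BJ)/def2-SVP in the gas phase, in electronic energy, between the minima at the two ends of the path.

The step ends with a -65.0 kcal/mol reaction energy at ωB97M-V/def2-TZVP//B3LYP-D3(BJ)/def2-SVP in the gas phase, in electronic energy, between the minima at the two ends of the path.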